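I start from the drawing: `CS/[CH:8]=[CH:4]/[CH:1]=[CH2:5].c1coc(C[CH:9]=[O:7])n1>>CS[C@@H:8]1[CH:4]=[CH:1][CH2:5][C@H:9](Cc2ncco2)[O:7]1`. A methylthio group sits on C8. C8 is one end of a four-carbon chain that runs C8, C4, C1, C5. C5 is a bare methylene end. C9 is an aldehyde carbon, double-bonded to O7. Its other neighbour is a methylene group that leads to a five-membered ring with oxygen and nitrogen in it.

Now the bonds. Two bonds form: C5-C9 and C8-O7. C4-C8 drops to a single bond. C5-C1 drops to a single bond. C9-O7 drops to a single bond. C1-C4 rises to a double bond. At the transition state the reacting atoms form a ring of six atoms, and the shape is endo.

The step drawn here, read from left to right, is a hetero-Diels-Alder reaction of a diene with a heterodienophile.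

What would one guess from this alone? The forecaster reasoned that the sulfur donor would narrow the orbital gap and lower the barrier. It reasoned that a plain aldehyde should be a weak partner, and that the insulated side chain should add little. For the reaction energy, the forecaster reasoned that two pi bonds would be traded for two sigma bonds. It thought the strong carbonyl pi bond would hold the energy release below that of an all-carbon case, and that the lost sulfur conjugation would cost a little more.

Time for energies. I fix my convention: unless the sentence names something else, read every energy as electronic energy at ωB97M-V/def2-TZVP on geometries from B3LYP-D3(BJ)/def2-SVP in the gas phase and every barrier as measured from the separated molecules.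

How high is the climb? The calculation gives a barrier of 16.9 kcal/mol in electronic energy above the separated molecules at ωB97M-V/def2-TZVP//B3LYP-D3(BJ)/def2-SVP in the gas phase.

The blind forecast of 25.0 kcal/mol for the barrier in electronic energy above the separated molecules at ωB97M-V/def2-TZVP//B3LYP-D3(BJ)/def2-SVP in the gas phase turned out 8.1 kcal/mol too high.

I go through the kinds of energy one at a time. With the zero-point term I have a barrier of 19.5 kcal/mol in electronic energy with zero-point energy above the separated molecules at ωB97M-V/def2-TZVP//B3LYP-D3(BJ)/def2-SVP in the gas phase.

The enthalpy of activation is the heat content of the saddle point minus that of the starting point, with vibrational and thermal motion counted.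

For this step I get a barrier of 18.4 kcal/mol in enthalpy above the separated molecules at ωB97M-V/def2-TZVP//B3LYP-D3(BJ)/def2-SVP in the gas phase.

Free energy is next, and I note a barrier of 33.7 kcal/mol in free energy (harmonic, 1 atm) above the separated molecules at ωB97M-V/def2-TZVP//B3LYP-D3(BJ)/def2-SVP in the gas phase.

I treat the low modes separately and find a barrier of 34.3 kcal/mol in free energy (low modes after Grimme, 1 atm) above the separated molecules at ωB97M-V/def2-TZVP//B3LYP-D3(BJ)/def2-SVP in the gas phase.

Then I change the standard state, which brings a barrier of 31.8 kcal/mol in free energy (harmonic, 1 M) above the separated molecules at ωB97M-V/def2-TZVP//B3LYP-D3(BJ)/def2-SVP in the gas phase.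

Both changes at once leave a barrier of 32.4 kcal/mol in free energy (low modes after Grimme, 1 M) above the separated molecules at ωB97M-V/def2-TZVP//B3LYP-D3(BJ)/def2-SVP in the gas phase.

Where does the count start? So far I have used the separated molecules. I take the complex as my zero now, and the calculation has a barrier of 21.7 kcal/mol in electronic energy above the complex of the two partners at ωB97M-V/def2-TZVP//B3LYP-D3(BJ)/def2-SVP in the gas phase.

From that same zero I also write down a barrier of 26.6 kcal/mol in free energy (harmonic, 1 M) above the complex of the two partners at ωB97M-V/def2-TZVP//B3LYP-D3(BJ)/def2-SVP in the gas phase.

Counted from the complex of the two partners the barrier in electronic energy at B3LYP-D3(BJ)/def2-SVP in the gas phase is 7.5 kcal/mol higher than counted from the separated molecules. The depth of the complex is no sharp number here: in a double-zeta basis close partners borrow each other's basis functions, and that lowers both the complex and the transition state by a few kcal/mol against the separated molecules.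

Where does the step lead?

The step has a reaction energy that comes to -24.2 kcal/mol in electronic energy between the minima at the two ends of the path at ωB97M-V/def2-TZVP//B3LYP-D3(BJ)/def2-SVP in the gas phase.

I also note a reaction energy that comes to -21.2 kcal/mol in electronic energy between the minima at the two ends of the path at B3LYP-D3(BJ)/def2-SVP in the gas phase.

The calculation closes with a reaction energy that comes to -30.0 kcal/mol in electronic energy between the separate, relaxed molecules of the two sides at ωB97M-V/def2-TZVP//B3LYP-D3(BJ)/def2-SVP in the gas phase.

The blind forecast of -17.0 kcal/mol for the reaction energy in electronic energy between the separate, relaxed molecules of the two sides at ωB97M-V/def2-TZVP//B3LYP-D3(BJ)/def2-SVP in the gas phase turned out 13.0 kcal/mol too high.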